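On the left of `CC(=O)[N-:9][N+:7](C)=[CH2:6].c1ccc([C:4]#[CH:8])nc1>>CC(=O)[N:9]1[N:7](C)[CH2:6][C:4](c2ccccn2)=[CH:8]1`, an acetyl group sits on N9 and a methyl group on N7, while a pyridine ring sits on C4, joined through the ring carbon next to its nitrogen. The step drawn here, read from left to right, is a 1,3-dipolar cycloaddition of an azomethine imine to an alkyne. The azomethine imine `[CH2:6]=[N+:7](C)[N-:9]C(C)=O` has a chain of three reacting atoms, N9, N7 and C6. N9 carries the formal negative charge, and its other neighbour is the carbonyl carbon of the acetyl group. N7 carries the formal positive charge and is double-bonded to C6, a methylene end with two hydrogens. The alkyne `[CH:8]#[C:4]c1ccccn1` has its triple bond between C4 and C8, and C8 is the terminal carbon, bearing one hydrogen. Two bonds form: C6-C4 joins the methylene end to the carbon that bears the pyridine ring, and N9-C8 joins the nitrogen bearing the acetyl group to the terminal carbon. C6-N7 drops to a single bond, and C4-C8 becomes a double bond. The product `CC(=O)[N:9]1[CH:8]=[C:4](c2ccccn2)[CH2:6][N:7]1C` carries no formal charges. It contains a ring of five atoms, running N9, N7, C6, C4, C8. Each of the two ring nitrogens is bonded to three atoms. C6 is a ring methylene between N7 and C4, and the neighbours of C4 are C6, C8 and the pyridine ring. Barriers are told in electronic energy, at B3LYP-D3(BJ)/def2-SVP; nothing was optimised in a solvent model: the gas-phase geometries are kept, and the energy in such a model is computed on them as they are; a barrier is counted from the separated molecules. In the gas phase this step's barrier is 3.5 kcal/mol; in a conductor-like polarizable continuum model of acetonitrile it is 7.7 kcal/mol; that makes a shift of +4.2 kcal/mol. Looking at all 187 counted steps of this class, a median shift of +3.1 kcal/mol is found, and a span of +1.7 kcal/mol to +5.7 kcal/mol for eight of ten; this step is one of the counted; it lies within that span. As for a further step of this class, add 3.1 kcal/mol to the value in the gas phase, and the result estimates that step's barrier in the conductor-like model of acetonitrile; the margin on that is 2.6 kcal/mol (so far does the span reach from its median); no error of a continuum model is in that margin, only the spread of the shift; at 2.6 kcal/mol the margin is over half of the median's 3.1 kcal/mol: the rule says which way the barrier shifts rather than how far. This step's barrier by the rule is 3.5 kcal/mol plus 3.1 kcal/mol, which is 6.6 kcal/mol; the calculation in the conductor-like model of acetonitrile gives 7.7 kcal/mol, a distance of 1.1 kcal/mol, inside the margin; with nothing added the gap would be 4.2 kcal/mol.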